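As drawn in `Fc1ccc([C:7]#[N+:2][O-:6])cc1.Cl[C:1]#[CH:3]>>Fc1ccc(-[c:7]2[n:2][o:6][cH:3][c:1]2Cl)cc1`, a phenyl ring sits on C7 of the nitrile oxide, and that ring carries a fluorine at the position opposite C7. On the alkyne, a chlorine sits on C1, while its neighbour C3 carries one hydrogen. The nitrile oxide is a chain of three atoms, C7, N2 and O6, with a triple bond between C7 and N2, a positive charge on N2 and a negative charge on O6. The alkyne is chloroacetylene, whose two carbons, C1 and C3, share a triple bond. The two ends of the chain meet the two ends of that triple bond. C7-C1 forms, joining the phenyl-bearing carbon to the chlorine-bearing carbon, and O6-C3 forms, joining the oxygen to the hydrogen-bearing carbon. In the same step, C7-N2 drops to a double bond, C1-C3 drops to a double bond, and the charges on N2 and O6 are gone. The product is an isoxazole, a new ring of five atoms: three carbons, a nitrogen and an oxygen.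

The numbers of 47 reactions of our own computing, each, as drawn, a 1,3-dipolar cycloaddition of a nitrile oxide to an alkyne, stand together on a card (a summary in numbers, counted over reactions of one class) of this reaction's class; these reactions all pair a nitrile oxide with a terminal alkyne; of each the card counts the path that bonds the substituted carbon of the alkyne to the carbon end of the dipole. Measured from the separated molecules, every barrier here is an electronic energy at ωB97M-V/def2-TZVP//B3LYP-D3(BJ)/def2-SVP in the gas phase. Half of the card's barriers lie under 14.2 kcal/mol, half over it; the middle eight tenths reach from 10.7 kcal/mol to 16.7 kcal/mol. Estimating each member by the median of all the others gives a mean absolute error of 1.9 kcal/mol, and 66% of the members come out within two kcal/mol. The estimate for this reaction is 14.2 kcal/mol: the median of the members beside it. This reaction's barrier from the calculation itself is 16.0 kcal/mol. That lies inside the span of the card's middle eight tenths. The estimate missed by 1.8 kcal/mol, too low; that is about as large as the card's mean error of 1.9 kcal/mol. At the saddle point, C7-C1 spans 2.20 Å to 2.29 Å over the card's middle eight tenths, is estimated at 2.25 Å and calculated at 2.27 Å; O6-C3 spans 2.26 Å to 2.39 Å over the card's middle eight tenths, is estimated at 2.33 Å and calculated at 2.25 Å.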